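`C[C:5]1(C)O[C:4](N)=[CH:7][C:3]1=[O:8]`

Two methyl groups sit on C5, which also carries the ring oxygen and is bonded to the carbonyl carbon C3. C4 is bonded to the same ring oxygen, bears an amino group and is joined by a double bond to C7. C7 bears one hydrogen and links C4 to C3. The reaction as drawn is `C[C:5]1(C)O[C:4](N)=[CH:7][C:3]1=[O:8]>>C[C:5]1(C)O[C:4]1(N)[CH:7]=[C:3]=[O:8]`. The steps of its class are taken from two public data sets and computed anew: those in which the same pattern of bonds between the same elements forms, breaks and changes in order. The reactant, `C[C:5]1(C)O[C:4](N)=[CH:7][C:3]1=[O:8]`, is a neutral five-membered ring made up of C5, the ring oxygen, C4, C7 and C3. Its ring holds a ketone at C3, with O8 as the carbonyl oxygen, and C4 carries both the amino nitrogen and the ring oxygen on one end of the carbon-carbon double bond. C5 has no hydrogen: its four bonds go to the two methyl groups, the ring oxygen and C3. In this step the C5-C3 bond breaks and a new C5-C4 bond forms. The C4-C7 double bond drops to a single bond, and C3-C7 rises to a double bond. C3-O8 is drawn as a double bond on both sides. The ring oxygen keeps its bonds to C5 and C4. The product, `C[C:5]1(C)O[C:4]1(N)[CH:7]=[C:3]=[O:8]`, is an isomer of the reactant and is also neutral as drawn. New in it is a three-membered ring of C5, C4 and the oxygen, an epoxide, and C4 now bears the amino group and a ketene side chain, in which C3 is bonded to C7 and O8 and to nothing else.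

Geometries from B3LYP-D3(BJ)/def2-SVP; on them electronic energies in the gas phase, barriers from the minimum at the reactant end of the path. This step's barrier is 77.4 kcal/mol at B3LYP/def2-SVP and 77.3 kcal/mol at B3LYP-D3(BJ)/def2-SVP: it moves by -0.1 kcal/mol. For that change the class's median is -0.4 kcal/mol over 808 steps computed alike; eight of ten lie between -1.4 kcal/mol and +0.4 kcal/mol; this step lies inside that span. A small median move, -0.4 kcal/mol: what counts on a next step of this class computed alike is the allowance, 1.0 kcal/mol around the barrier at B3LYP/def2-SVP with the median added: it held in eight of ten or more of these steps. This step's own sum, 77.0 kcal/mol, misses its barrier at B3LYP-D3(BJ)/def2-SVP by 0.3 kcal/mol: within the allowance; with nothing added the two barriers lie 0.1 kcal/mol apart; this step is itself among the 808 steps counted.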